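`CO[C-:6]([CH:9]=[CH2:1])[N+:4]#[C:5]C>>CO[C:6]1=[CH:9][CH2:1][C:5](C)=[N:4]1`

`C[C:5]#[N+:4][C-:6](c1ccccc1)[CH:9]=[CH2:1]>>C[C:5]1=[N:4][C:6](c2ccccc2)=[CH:9][CH2:1]1`

Read from left to right, both reactions drawn here are of one class: each is a 1,5-electrocyclisation of a C-vinyl nitrile ylide.

One group is swapped between these two drawings: the methoxy member carries a methoxy group on C6, and the phenyl member carries a phenyl ring on that same atom. The rest of the two starting molecules is identical. Each is an open chain with C6 near its centre. C6 carries the formal negative charge and is bonded to N4 and to the vinyl carbon C9. N4 carries the formal positive charge and is triple-bonded to C5, which bears a methyl group. C9 is double-bonded to the methylene carbon C1 at the end of the chain. Both members undergo these bond changes as drawn. C5-C1 forms, and no bond breaks. C9-C1 drops to a single bond, and C6-C9 rises to a double bond. The triple bond at the nitrogen is drawn as a double bond in the products, and the formal charges are gone. Each product is a neutral five-membered ring of four carbons and one nitrogen. The changed group sits on C6, an atom outside the new bond, two bonds from each end of C5-C1.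

The zero of both barriers is the reactant at its lowest located minimum; every barrier below is an electronic energy at B3LYP-D3(BJ)/def2-SVP; one set of geometries, from the gas phase, serves both media; which barrier is the lower is said only for gaps over 1.0 kcal/mol.

The methoxy member comes to a barrier of 10.1 kcal/mol in the gas phase, the phenyl member to one of 11.4 kcal/mol: the two lie 1.3 kcal/mol apart, and the methoxy member has the lower barrier.

In a conductor-like polarizable continuum model of acetonitrile, the methoxy member has a barrier of 9.9 kcal/mol and the phenyl member one of 11.0 kcal/mol, a gap of 1.1 kcal/mol with the methoxy member as the lower.

Going from the gas phase to the conductor-like model of acetonitrile, the barrier of the methoxy member moves by -0.2 kcal/mol, that of the phenyl member by -0.4 kcal/mol; the phenyl member's barrier less the methoxy member's makes a gap of +1.3 kcal/mol before the change and of +1.1 kcal/mol after, a move of 0.2 kcal/mol.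

With 117 pairs of 104 reactions of this class counted, a single barrier moves by a median of 0.3 kcal/mol, the gap of a pair by a median of 0.3 kcal/mol, signs left aside; eight of ten gaps stay within 0.5 kcal/mol; of the 58 pairs whose gap is called in the gas phase, the order in the conductor-like model of acetonitrile is the same in 49, the reverse in none and too close to call in 9; the count takes in this pair too.

Turning to a further pair of the class, take the gap in the gas phase as the estimate of the gap in the conductor-like model of acetonitrile, usually to within 0.5 kcal/mol; a barrier's own median move, 0.3 kcal/mol, does not exceed a gap's 0.3 kcal/mol; what is counted is what the change of medium does to a pair's gap, not the error of the continuum model.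

Worked on this pair: a move of 0.2 kcal/mol, within the allowance of 0.5 kcal/mol; and the order stands: the lower barrier is the methoxy member's in the gas phase and in the conductor-like model of acetonitrile.

How often such an estimate holds was counted on some computed cases of the class; for further cases it may hold less often.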